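On the alkene `C[C:10](Cl)=[CH2:2]`, C10 carries a methyl group and a chlorine, and C2, the other carbon of the double bond, is a methylene end. On the peracid `O=[N+]([O-])c1ccc([C:1](=[O:7])[O:9][OH:8])cc1`, O8 is the outer oxygen of the peroxide link and carries H8, while O9 is the inner oxygen, bonded to C1. C1 also holds the carbonyl oxygen O7 and the aromatic ring, and that ring has a nitro group para to C1.

The step as drawn is `C[C:10](Cl)=[CH2:2].O=[N+]([O-])c1ccc([C:1](=[O:7])[O:9][OH:8])cc1>>C[C@:10]1(Cl)[CH2:2][O:8]1.O=[N+]([O-])c1ccc([C:1]([OH:7])=[O:9])cc1`. As drawn, from left to right, this step is an epoxidation of an alkene by a peracid (the Prilezhaev reaction).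

Reading across the arrow, C2-O8 forms and C10-O8 forms, so O8 closes a ring with the two alkene carbons. O8-O9 breaks, O8-H8 breaks, and H8-O7 forms. C2-C10 drops to a single bond, C1-O7 drops to a single bond, and O9-C1 rises to a double bond.

How high is the climb to the saddle point, and how far does that figure depend on what gets counted? Here the level is ωB97M-V/def2-TZVP//B3LYP-D3(BJ)/def2-SVP in the gas phase, energies are told in electronic energy and a barrier is measured from the separated molecules, save where something else is named. On that footing the calculation gives a 23.0 kcal/mol barrier at ωB97M-V/def2-TZVP//B3LYP-D3(BJ)/def2-SVP in the gas phase, in electronic energy, above the separated molecules.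

Now go through the kinds of energy. Zero-point energy brings a 22.8 kcal/mol barrier at ωB97M-V/def2-TZVP//B3LYP-D3(BJ)/def2-SVP in the gas phase, in electronic energy with zero-point energy, above the separated molecules. Enthalpy brings a 22.9 kcal/mol barrier at ωB97M-V/def2-TZVP//B3LYP-D3(BJ)/def2-SVP in the gas phase, in enthalpy, above the separated molecules. Free energy is next, and here the saddle point stands at a 33.9 kcal/mol barrier at ωB97M-V/def2-TZVP//B3LYP-D3(BJ)/def2-SVP in the gas phase, in free energy (harmonic, 1 atm), above the separated molecules.

The standard state of a free energy is the reference concentration of each dissolved species, the one at which its free energy is quoted. With that choice changed, the computed figure is a 32.0 kcal/mol barrier at ωB97M-V/def2-TZVP//B3LYP-D3(BJ)/def2-SVP in the gas phase, in free energy (harmonic, 1 M), above the separated molecules. The treatment of the low modes enters next, with a 35.6 kcal/mol barrier at ωB97M-V/def2-TZVP//B3LYP-D3(BJ)/def2-SVP in the gas phase, in free energy (low modes after Grimme, 1 atm), above the separated molecules. Changing the standard state here as well leaves a 33.7 kcal/mol barrier at ωB97M-V/def2-TZVP//B3LYP-D3(BJ)/def2-SVP in the gas phase, in free energy (low modes after Grimme, 1 M), above the separated molecules.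

The method that produced the geometries has its own shifts. At B3LYP-D3(BJ)/def2-SVP in the gas phase, free energy (harmonic, 1 M) in place of electronic energy raises the barrier, counted from the separated molecules, by 9.0 kcal/mol. At B3LYP-D3(BJ)/def2-SVP in the gas phase, free energy (low modes after Grimme, 1 M) in place of electronic energy raises the barrier, counted from the separated molecules, by 10.7 kcal/mol.

Now keep the geometries and change the method. With the saddle point and the minima on both sides kept as optimised at B3LYP-D3(BJ)/def2-SVP, the barrier in electronic energy above the separated molecules in the gas phase comes to 11.9 kcal/mol at B3LYP-D3(BJ)/def2-SVP, 10.7 kcal/mol at B3LYP-D3(BJ)/6-31G(d), 16.4 kcal/mol at PBE0-D3(BJ)/def2-TZVP, 20.2 kcal/mol at ωB97X-D/6-311+G(d,p) and 23.0 kcal/mol at ωB97M-V/def2-TZVP. Taken one at a time, with B3LYP-D3(BJ)/def2-SVP as the reference, B3LYP-D3(BJ)/6-31G(d)//B3LYP-D3(BJ)/def2-SVP gives a barrier, counted from the separated molecules, that is 1.2 kcal/mol lower, in electronic energy in the gas phase. Next, with B3LYP-D3(BJ)/def2-SVP as the reference, PBE0-D3(BJ)/def2-TZVP//B3LYP-D3(BJ)/def2-SVP gives a barrier, counted from the separated molecules, that is 4.5 kcal/mol higher, in electronic energy in the gas phase. Then, with B3LYP-D3(BJ)/def2-SVP as the reference, ωB97X-D/6-311+G(d,p)//B3LYP-D3(BJ)/def2-SVP gives a barrier, counted from the separated molecules, that is 8.3 kcal/mol higher, in electronic energy in the gas phase.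

The last thing to vary is the medium. The barrier, counted from the separated molecules, falls by 1.8 kcal/mol on the way from the gas phase into a conductor-like polarizable continuum model of acetonitrile, at B3LYP-D3(BJ)/def2-SVP, in electronic energy, and the barrier, counted from the separated molecules, falls by 1.3 kcal/mol on the way from the gas phase into the SMD (solvation model based on density) continuum model of acetonitrile, at B3LYP-D3(BJ)/def2-SVP, in electronic energy. The barrier, counted from the separated molecules, moves by 0.9 kcal/mol on the way from the gas phase into a conductor-like polarizable continuum model of toluene, at B3LYP-D3(BJ)/def2-SVP, in electronic energy: the two values count as about the same. The barrier, counted from the separated molecules, moves by 0.4 kcal/mol on the way from the gas phase into the SMD (solvation model based on density) continuum model of toluene, at B3LYP-D3(BJ)/def2-SVP, in electronic energy: the two values count as about the same.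

Where does the step lead? The path ends with a -59.0 kcal/mol reaction energy at B3LYP-D3(BJ)/def2-SVP in the gas phase, in electronic energy, between the minima at the two ends of the path. The step closes with a -58.2 kcal/mol reaction energy at ωB97M-V/def2-TZVP//B3LYP-D3(BJ)/def2-SVP in the gas phase, in electronic energy, between the minima at the two ends of the path.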